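Frontier orbital energies open the analysis of this step, and partner A is `[CH2-:3][N+:9]#[C:7]C`, which bears C3, C7 and N9, and partner B is `CN(C)C(=O)[C:8]#[N:1]`, which bears N1 and C8. Partner A has the HOMO of partner A at -5.3 eV at B3LYP-D3(BJ)/def2-SVP and the LUMO of partner A at -0.1 eV at B3LYP-D3(BJ)/def2-SVP. Partner B has the HOMO of partner B at -7.5 eV at B3LYP-D3(BJ)/def2-SVP and the LUMO of partner B at -1.5 eV at B3LYP-D3(BJ)/def2-SVP. Which filled orbital lies closer to the empty orbital of the other molecule? The gap from the HOMO of partner B to the LUMO of partner A at B3LYP-D3(BJ)/def2-SVP, 7.3 eV, is larger than the gap from the HOMO of partner A to the LUMO of partner B at B3LYP-D3(BJ)/def2-SVP, 3.9 eV.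

The reaction as drawn is `C[C:7]#[N+:9][CH2-:3].CN(C)C(=O)[C:8]#[N:1]>>CN(C)C(=O)[C:8]1=[N:1][C:7](C)=[N:9][CH2:3]1`. The step drawn here, read from left to right, is a 1,3-dipolar cycloaddition of a nitrile ylide to a nitrile. Of the two ways round in which partners of these two kinds can join, the other one is the one that the few reported additions, mostly with activated partners, are held to take; this one is computed here as a rival to it.

In partner A, C7 carries a methyl group and stands in a carbon-nitrogen triple bond to N9, while N9 also bears the methylene end C3. The drawn charges sit on N9, positive, and on C3, negative. In partner B, C8 carries the dimethylamide group and stands in the triple bond to N1. Two bonds form, C7-N1 and C3-C8, and no bond breaks outright. The drawn product holds a five-membered ring with two nitrogen atoms. How long are the forming bonds when the two molecules reach the saddle point? That structure, with a single imaginary frequency of 273i cm-1, has C7-N1 at 2.37 Å and C3-C8 at 2.36 Å at the transition state. For comparison, the path closes with C7-N1 measuring 1.43 Å at the product end of the path and C3-C8 measuring 1.51 Å.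

Charges are IAO charges and bond orders are Wiberg bond orders in the IAO basis, at B3LYP-D3(BJ)/def2-SVP. How far has each new bond come? The saddle point carries a C7-N1 bond order of 0.19 at the transition state and a C3-C8 bond order of 0.23. The two forming bonds have made 20% of their change in bond order on average, and C3-C8 and C7-N1 are about equally far along at the transition state. The two existing bonds at the reacting ends show an N1-C8 bond order of 2.60 at the transition state and a C3-N9 bond order of 1.32. This is an early transition state, and the path runs in one stage.

Which partner gives electrons on the way up? Partner A has given up 0.22 e of charge at the transition state, and partner B has taken up 0.22 e of charge at the transition state. What charges do C7 and N1 carry? The path starts with C7 with a charge of -0.08 e at the reactant end of the path and reaches C7 with a charge of 0.16 e at the transition state. Its partner atom starts as N1 with a charge of -0.21 e at the reactant end of the path and reaches N1 with a charge of -0.29 e at the transition state.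

What does it cost to bend each partner into shape? Energies are given in electronic energy at ωB97X-D/def2-TZVP//B3LYP-D3(BJ)/def2-SVP in the gas phase, unless something else is named, and a barrier is counted from the separated molecules. The electronic distortion energy of partner A at B3LYP-D3(BJ)/def2-SVP in the gas phase, 14.5 kcal/mol, is larger than that of partner B, 4.7 kcal/mol. Against this cost stands an electronic interaction energy of -16.9 kcal/mol between the two distorted partners at the transition state at B3LYP-D3(BJ)/def2-SVP in the gas phase. How high is the barrier? The calculation gives a barrier above the separated molecules, in electronic energy at ωB97X-D/def2-TZVP//B3LYP-D3(BJ)/def2-SVP in the gas phase that comes to 6.1 kcal/mol. Where does the step end? It closes with a reaction energy of -69.1 kcal/mol between the separate, relaxed molecules of the two sides, in electronic energy at ωB97X-D/def2-TZVP//B3LYP-D3(BJ)/def2-SVP in the gas phase.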